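I begin with the reaction as drawn: `C[C@]1([OH:1])C[C@](c2cc(C(F)(F)F)ccn2)([C@H](O)c2ccccn2)C1.Cn1cc[n+:7]([C:5](C)=O)c1.C[C:2](=O)[O-:6]>>C[C:5](=O)[O:1][C@]1(C)C[C@@](c2cc(C(F)(F)F)ccn2)([C@H](O)c2ccccn2)C1.C[C:2](=O)[OH:6].Cn1cc[n:7]c1`. The forecaster pictured O1 attacking C5. The forecaster pictured O6 taking H1. The forecaster pictured the methylimidazole leaving as a neutral molecule. The forecaster had the structures, the changing bonds, the method and the questions, and no number.

The step is an acyl transfer from an acyl imidazolium ion to an alcohol, with a carboxylate taking the proton.

I read the drawing for myself. O1 carries H1 in the substrate. N7 carries the acetyl carbon C5. O6 is the charged oxygen of the acetate. The left side has one positive and one negative formal charge. The right side has none.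

Now the height of the barrier. The forecaster reasoned that the reactants should lie as a tight ion pair in the gas phase. The forecaster thought that charge neutralisation and an excellent leaving group would keep the barrier down. Coulomb attraction was expected to hold the reactants tightly, and the forecaster reasoned that some of it would have to be given up. The forecaster judged that the methyl and ring methylene groups around O1 would hinder its approach to C5. The acetate would have to stay near both H1 and the cationic fragment, and the forecaster thought that this would cost some energy. The forecaster concluded with one figure for the barrier.

Then the two lengths. The forecaster reasoned that acetate would be a powerful base in the gas phase. The forecaster thought that the proton on the attacking oxygen would become very acidic. H1 should then sit about shared, and the forecaster judged O1-H1 on those grounds. The forecaster expected O1-C5 to be substantially formed but long. The forecaster reasoned that a highly electrophilic carbon would allow bonding to begin at a long distance.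

That is the whole forecast. I turn to the calculation.

Both energies and geometries rest on OrbMol v2, a neural network potential. The potential imitates ωB97M-V with def2-TZVPD. Each electronic energy carries a correction from a small network taught on like steps at the potential's target DFT level. Energies are gas-phase electronic energy, counted from the minimum at the start of the path; at the reactant end the molecules form one complex.

Energies come next. The step comes with a -15.3 kcal/mol reaction energy between the two end minima, with the products still together as one complex. How high is the climb? I find a 9.3 kcal/mol barrier. The blind guess of 13.0 kcal/mol for the barrier lies 3.7 kcal/mol over the calculated value. The barrier counts from one arrangement and conformer of the partners, and a lower one may exist.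

Now the geometry of the saddle point. Bond orders are Wiberg's, by GFN2-xTB.

O1-C5 is a bond that forms. What does it look like? The optimised structure shows an O1-C5 distance of 1.89 Å at the transition state. The forecast of 1.72 Å for O1-C5 is 0.17 Å shorter than the calculated value. I note O1-C5 with a bond order of 0.38. Next comes O1-C5 measuring 1.36 Å at the product end of the path.

C5-N7 is a bond that breaks. I find C5-N7 at 1.44 Å at the start of the path, then C5-N7 measuring 1.52 Å at the transition state. I note C5-N7 with a bond order of 0.81.

H1-O6 is the other bond that forms. The computed structure has H1-O6 at 1.18 Å at the saddle point, and I note H1-O6 with a bond order of 0.46. Next comes H1-O6 measuring 0.98 Å at the end of the path.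

Inside the acetate I look at one more bond. The calculation yields C2-O6 with a bond order of 1.32 at the saddle point.

One bond remains, the one that breaks at the hydroxyl oxygen. I note O1-H1 with a bond order of 0.36. I find O1-H1 at 0.99 Å at the path's start, then O1-H1 measuring 1.24 Å at the saddle. The forecast of 1.22 Å for O1-H1 is 0.02 Å shorter than the calculated value. Zero-point energy is missing from the electronic energies, and a hydrogen moves in this step. The path ends with the imidazole off the carbon, and a shallow adduct in between cannot be ruled out at the reference level.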